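Two bonds have to be made in `COC(=O)[C:1]#[N+:5][N-:9]C.COC(=O)[C:3]#[N:7]>>COC(=O)[c:1]1[n:5][n:9](C)[c:3](C(=O)OC)[n:7]1`: C1-N7 forms between the carbon end of one reactant and the nitrogen of the other, and N9-C3 forms between the nitrogen end of that reactant and the cyano carbon of its partner; the drawing shows no bond breaking outright. The reactant that supplies C1 is an overall neutral chain of three atoms, C1, N5 and N9, with a formal positive charge on N5 and a formal negative charge on N9. C1 carries a methyl ester group through its carbonyl carbon, N9 carries a methyl group, and N5 bears no substituent. The other reactant is a methyl ester whose carbonyl carbon carries the cyano group, with C3 as the cyano carbon and N7 as its terminal nitrogen. The product holds a new five-membered ring of three nitrogens and two carbons. No formal charge remains in this ring; N7 stands between C1 and C3, and N9 is bonded to N5, C3 and its methyl group. C1-N5 and N7-C3, each drawn as a triple bond in the reactants, end as ring bonds in the product.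

We have computed 55 reactions of this reaction's class ourselves and counted them into a card (the numbers of one class's reactions, counted together); as drawn, each of them is a 1,3-dipolar cycloaddition of a nitrile imine to a nitrile; all of them pair a nitrile imine with a nitrile whose cyano group stands on a saturated carbon or an aromatic ring, a cyanoformate ester, a carbamoyl cyanide, a sulfonyl cyanide, or an N,N-disubstituted cyanamide. Energies are electronic energies at ωB97M-V/def2-TZVP//B3LYP-D3(BJ)/def2-SVP in the gas phase; a barrier counts from the separated molecules. The barriers on the card centre on a median of 5.7 kcal/mol and, for eight of ten, stay between 2.1 kcal/mol and 8.5 kcal/mol. The card checks itself: one member is left out and estimated by the median of the rest, and so each in turn; the mean miss is 2.3 kcal/mol, and 47% of the members are met within two kcal/mol. Made without this reaction, the estimate is 5.6 kcal/mol. This reaction's own calculation finds a barrier of 6.8 kcal/mol. This barrier lies inside the span in which eight of ten of the card's barriers lie. At 1.2 kcal/mol too low, the estimate's miss is smaller than the card's mean error of 2.3 kcal/mol. At the saddle point, eight of ten of the card's reactions show C1-N7 at 1.96 Å to 2.38 Å; estimate 2.11 Å, calculation 2.11 Å; eight of ten of the card's reactions show N9-C3 at 2.14 Å to 2.70 Å; estimate 2.34 Å, calculation 2.30 Å. N9-C3 is the longer of the two forming bonds in the card's estimate and in the calculation alike.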